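What can be read off the drawing before any calculation is trusted? The azide `N#Cc1ccc([N:2]=[N+:8]=[N-:5])cc1` carries an aryl ring on N2, and that ring bears a cyano group opposite the azide. N8 stands in the middle of the chain, and N5 is the terminal nitrogen with no substituent. The alkyne `CCO[C:3]#[CH:7]` has an ethoxy group on C3, and C7 carries only a hydrogen. Two new bonds are needed to close a ring of five atoms. The question is which end meets which, and the drawing allows two answers.

In `N#Cc1ccc([N:2]=[N+:8]=[N-:5])cc1.CCO[C:3]#[CH:7]>>CCO[c:3]1[n:2](-c2ccc(C#N)cc2)[n:8][n:5][cH:7]1` the new bonds are N2-C3 and N5-C7; this is the substituted carbon at substituted nitrogen path. In `N#Cc1ccc([N:2]=[N+:8]=[N-:5])cc1.CCO[C:3]#[CH:7]>>CCO[c:3]1[n:5][n:8][n:2](-c2ccc(C#N)cc2)[cH:7]1` the new bonds are N2-C7 and N5-C3; this is the substituted carbon at terminal nitrogen path. In one product C3, with its ethoxy group, is bonded to N2, the nitrogen with the aryl ring. In the other product C3 is bonded to N5, and C7 is bonded to N2. The drawing gives connectivity and no energy, so what can a reader say from the structures alone?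

The forecaster reasoned that the cyano group would pull electron density out of the azide. It reasoned that the ethoxy group would push density into the triple bond, mainly onto C7. The forecaster thought that the controlling interaction would be between the donor orbital of the alkyne and the acceptor orbital of the azide. It expected N5 to be the electrophilic end and C7 the nucleophilic end. The forecaster argued that pairing C3 with N5 would waste the polarization on both partners. The forecaster expected that the substituted carbon at substituted nitrogen path would have the lower barrier. It guessed a size for the gap as well.

Unless something else is named, barriers are counted from the separated molecules and given in electronic energy, in the gas phase, at ωB97M-V/def2-TZVP//B3LYP-D3(BJ)/def2-SVP. The blind forecast that the substituted carbon at substituted nitrogen path would have the lower barrier holds: the barrier in electronic energy above the separated molecules at ωB97M-V/def2-TZVP//B3LYP-D3(BJ)/def2-SVP in the gas phase on the substituted carbon at terminal nitrogen path, 22.5 kcal/mol, is higher than that on the substituted carbon at substituted nitrogen path, 17.8 kcal/mol. As for the size of the gap, the blind forecast of 3.0 kcal/mol for the gap by which the substituted carbon at substituted nitrogen path would lie below the other, both barriers taken in electronic energy above the separated molecules at ωB97M-V/def2-TZVP//B3LYP-D3(BJ)/def2-SVP in the gas phase, came out 1.7 kcal/mol too small, which counts as a hit.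

What has to be stated plainly is the gap itself. In the calculation, the barrier in electronic energy above the separated molecules at ωB97M-V/def2-TZVP//B3LYP-D3(BJ)/def2-SVP in the gas phase of the substituted carbon at terminal nitrogen path lies 4.7 kcal/mol above that of the substituted carbon at substituted nitrogen path, and the substituted carbon at substituted nitrogen path is favoured over the substituted carbon at terminal nitrogen path, of the paths computed. One more pair of numbers belongs beside these: the barrier in electronic energy above the separated molecules at B3LYP-D3(BJ)/def2-SVP in the gas phase on the substituted carbon at substituted nitrogen path, 11.5 kcal/mol, is lower than that on the substituted carbon at terminal nitrogen path, 15.3 kcal/mol.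

Does anything change at the far end of each path? The first product side comes to a reaction energy on the substituted carbon at substituted nitrogen path of -77.3 kcal/mol in electronic energy between the separate, relaxed molecules of the two sides at ωB97M-V/def2-TZVP//B3LYP-D3(BJ)/def2-SVP in the gas phase. The second comes to a reaction energy on the substituted carbon at terminal nitrogen path of -78.3 kcal/mol in electronic energy between the separate, relaxed molecules of the two sides at ωB97M-V/def2-TZVP//B3LYP-D3(BJ)/def2-SVP in the gas phase.

Energies alone say nothing on what the two saddle points look like, so what has to be known there? Any statement on the progress of a bond needs a scale: the bond orders are of Wiberg's kind, in the IAO basis and the charges are IAO charges, at B3LYP-D3(BJ)/def2-SVP. Where do the saddle points stand on their paths? The transition state is early in both paths. The two paths are about the same in the mean share of their change in bond order that the two forming bonds have made and the charge on N2, all at the transition state.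

What remains open is what differs. Is either pair of new bonds out of balance? At the transition state of the substituted carbon at substituted nitrogen path, N5-C7 and N2-C3 are about equally far along, and N2-C7 and N5-C3 are about equally far along at the transition state of the substituted carbon at terminal nitrogen path. Can that be put as a single number for each path? The synchronicity at the transition state of the substituted carbon at substituted nitrogen path, 0.93, is smaller than that at the transition state of the substituted carbon at terminal nitrogen path, 0.99.

Bond progress is one question and charge is another. What do the alkyne carbons carry? The optimised saddle point of the one path has 0.19 e on C3 at the transition state of the substituted carbon at substituted nitrogen path and -0.33 e on C7. The saddle point of the other path has 0.14 e on C3 at the transition state of the substituted carbon at terminal nitrogen path and -0.26 e on C7. One atom of the azide still has to be looked at, the terminal nitrogen: the charge on N5 at the transition state of the substituted carbon at substituted nitrogen path, -0.11 e, is more positive than that at the transition state of the substituted carbon at terminal nitrogen path, -0.16 e.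

Does the charge on N5 go along with the barrier in this pair?

In this pair the lower barrier in electronic energy above the separated molecules at ωB97M-V/def2-TZVP//B3LYP-D3(BJ)/def2-SVP in the gas phase goes with the less negative charge on N5 at the transition state.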